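What exactly changes in `C/[N+:1]([CH2-:3])=[CH:6]/C#N.CC(=O)[C:2](C)=[CH2:5]>>CC(=O)[C@:2]1(C)[CH2:3][N:1](C)[C@H:6](C#N)[CH2:5]1`, and what becomes of its barrier when two kinds of calculation are set side by side?

Two bonds have to be made, C6-C5 and C3-C2, and none has to be broken; C5-C2, the double bond of the alkene, drops to a single bond, and so does N1-C6. The step drawn here, read from left to right, is a 1,3-dipolar cycloaddition of an azomethine ylide to an alkene.

Take the ylide. Its nitrogen, N1, carries a formal positive charge and a methyl group, and it is joined to two carbons. One of them is C3, a methylene end with a formal negative charge. The other is C6, which bears one hydrogen and a cyano group and has a double bond to N1. The chain of C3, N1 and C6 is the three-atom part of the reaction, and its two ends are the atoms that take up the new bonds.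

The alkene is a ketone of five carbons. Its C2 carries a methyl group and an acetyl group, with the carbonyl carbon bonded directly to C2. Its other alkene carbon, C5, is a methylene end with two hydrogens. In this drawing the methylene end C3 of the ylide meets the substituted C2, and the cyano-bearing C6 meets the methylene end C5. The transition state of this step has the exo shape, with the acetyl carbonyl group s-trans to the reacting C5-C2 double bond.

The product holds a new five-membered ring, a pyrrolidine, closed through N1, C3, C2, C5 and C6. C2 now bears four carbons, among them the methyl and acetyl carbons; C6 keeps its hydrogen and cyano group; N1 is a neutral amine nitrogen with its methyl group.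

Both barriers are electronic energies in the gas phase, counted from the complex of the two partners, on geometries from B3LYP-D3(BJ)/def2-SVP. The two molecules first bind to a complex that lies 8.2 kcal/mol below them at M06-2X/def2-TZVP; from the separated molecules the saddle point stands at 0.4 kcal/mol: the barriers here count from the complex, where the climb starts. This step's barrier reads 8.6 kcal/mol at M06-2X/def2-TZVP and 8.0 kcal/mol at ωB97M-V/def2-TZVP, a move by -0.6 kcal/mol. For that change the class's median is -0.3 kcal/mol over 308 steps computed alike; eight of ten lie between -0.6 kcal/mol and +0.2 kcal/mol; this step lies at the lower edge of that span. Between M06-2X/def2-TZVP and ωB97M-V/def2-TZVP the class's median move is small, -0.3 kcal/mol: on a next step of this class computed alike it is the allowance that counts: 0.5 kcal/mol around the barrier at M06-2X/def2-TZVP with the median added, as in eight of ten or more of these steps. This step's own sum, 8.3 kcal/mol, misses its barrier at ωB97M-V/def2-TZVP by 0.3 kcal/mol: within the allowance; with nothing added the two barriers lie 0.6 kcal/mol apart; this step is itself among the 308 steps counted.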